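`CC(C)[C:6]#[N+:8][O-:2].C[C:7](C(F)(F)F)=[CH2:1]>>CC(C)[C:6]1=[N:8][O:2][CH2:1][C@:7]1(C)C(F)(F)F`

`CC(C)[C:6]#[N+:8][O-:2].C[C:7](F)=[CH2:1]>>CC(C)[C:6]1=[N:8][O:2][CH2:1][C@:7]1(C)F`

One class holds both reactions shown: taken from left to right as drawn, either one is a 1,3-dipolar cycloaddition of a nitrile oxide to an alkene.

The trifluoromethyl member and the fluoro member both start from the same nitrile oxide, with an isopropyl group on C6 of the chain C6, N8, O2. In both, it meets an alkene whose C1 is a methylene end and whose C7 carries a methyl group. Each reaction has these two molecules on the left-hand side and one molecule on the right-hand side: a five-membered ring running C6, N8, O2, C1, C7. The right-hand side has two bonds that the left-hand side lacks, C6-C7 and O2-C1, and these two close the ring. C6-N8, triple on the left, drops to a double bond, and C7-C1 drops to a single bond. The formal positive charge on N8 and the formal negative charge on O2 are gone on the right. One group separates the two reactions: C7 bears a trifluoromethyl group in the trifluoromethyl member and a fluorine atom in the fluoro member. That group stands directly on an atom whose bonds change, on both sides: on the left on an alkene carbon, on the right on the ring carbon bonded to C6 and C1.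

The four numbers rest on the structures optimised at B3LYP-D3(BJ)/def2-SVP; gas phase and electronic energy are common to the four reaction energies; for both members the reaction energy is taken between the separate, relaxed molecules of the two sides, right-hand side less left-hand side; a difference of 1.0 kcal/mol or less is too close to call; above that, the lower reaction energy is the more negative or less positive one.

At B3LYP-D3(BJ)/def2-SVP the trifluoromethyl member shows a reaction energy of -41.6 kcal/mol, the fluoro member one of -39.3 kcal/mol, so that the trifluoromethyl member lies 2.3 kcal/mol lower.

Taken at ωB97M-V/def2-TZVP, the reaction energy is -46.5 kcal/mol in the trifluoromethyl member's case and -45.4 kcal/mol in the fluoro member's: the trifluoromethyl member is lower in reaction energy by 1.1 kcal/mol.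

Run the fluoro member's reaction forwards and the trifluoromethyl member's backwards, on paper: the energy of that exchange is the fluoro member's reaction energy less the trifluoromethyl member's.

Between B3LYP-D3(BJ)/def2-SVP and ωB97M-V/def2-TZVP the shifts in reaction energy are -4.9 kcal/mol for the trifluoromethyl member, -6.1 kcal/mol for the fluoro member; the difference was +2.3 kcal/mol and becomes +1.1 kcal/mol: a change of 1.2 kcal/mol.

For 935 counted pairs from 1,017 reactions of the class, a reaction energy shifts by 7.1 kcal/mol in the median, a difference by 0.5 kcal/mol (sizes only); eight in ten differences change by 1.1 kcal/mol at most; 676 pairs can be ranked at B3LYP-D3(BJ)/def2-SVP, and at ωB97M-V/def2-TZVP the ranking is unchanged in 588, reversed in none and lost, as too close, in 88; this pair was itself counted for the class.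

On a further pair from this class, the difference at B3LYP-D3(BJ)/def2-SVP is kept as the estimate at ωB97M-V/def2-TZVP, with 1.1 kcal/mol either way covering eight cases out of ten; the ranking is kept in 588 of 676 ranked pairs; single reaction energies are shifted at least twice as much, 7.1 kcal/mol against 0.5 kcal/mol in the median; the 1.1 kcal/mol reflects how the differences scatter, not how accurate either level is.

For this pair the rule is off by 1.2 kcal/mol, a miss outside the 1.1 kcal/mol that covers eight pairs in ten; the ranking is the same both times: the trifluoromethyl member lies lower at B3LYP-D3(BJ)/def2-SVP and at ωB97M-V/def2-TZVP.

How often such an estimate holds was counted on some computed cases of the class; for further cases it may hold less often.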